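Question: for `COC(OC)[C:6](=[O:2])[N-:7][N+:3]#[C:8]c1ccccc1>>COC(OC)[c:6]1[o:2][c:8](-c2ccccc2)[n:3][n:7]1`, how high is the barrier at each available level of theory, all of them taken on one set of optimised structures?

C8-O2 is the bond that has to be made, and the drawing marks none that has to break. O2 is the carbonyl oxygen on C6, and C8 is the carbon that carries the phenyl ring. C6-O2, double on the left, drops to a single bond, and N7-C6 rises to a double bond. C8-N3 is drawn triple on the left and stands in the ring on the right. N7 carries the formal negative charge of the reactant and N3 the formal positive one; the product carries neither. The two methoxy groups stay on the carbon attached to C6 throughout. The product holds a ring of five atoms. The step drawn here, read from left to right, is a ring closure of an N-acyl nitrile imine to a 1,3,4-oxadiazole.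

The saddle point and the minima on both sides were optimised at B3LYP-D3(BJ)/def2-SVP in the gas phase; every other level is a single point on those structures. Two questions stay open. How high does the saddle point lie above the reactant, and how far does that height differ from one level to the next?

Throughout, energies are given in electronic energy at B3LYP-D3(BJ)/def2-SVP in the gas phase, unless something else is named, and a barrier is counted from the reactant at its lowest located minimum. The climb at the geometry's own level comes out as a barrier of 5.7 kcal/mol in electronic energy above the reactant at its lowest located minimum at B3LYP-D3(BJ)/def2-SVP in the gas phase. The first single point returns a barrier of 5.1 kcal/mol in electronic energy above the reactant at its lowest located minimum at B3LYP/6-31G(d)//B3LYP-D3(BJ)/def2-SVP in the gas phase. The two remaining levels share their basis set. One of them returns a barrier of 4.4 kcal/mol in electronic energy above the reactant at its lowest located minimum at ωB97M-V/def2-TZVP//B3LYP-D3(BJ)/def2-SVP in the gas phase. The other returns a barrier of 6.3 kcal/mol in electronic energy above the reactant at its lowest located minimum at ωB97X-D/def2-TZVP//B3LYP-D3(BJ)/def2-SVP in the gas phase.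

Now the two ends of the path: what separates the open reactant from the closed ring? The geometry's own level gives a reaction energy of -32.0 kcal/mol in electronic energy between the separate, relaxed molecules of the two sides at B3LYP-D3(BJ)/def2-SVP in the gas phase. The first single point gives a reaction energy of -34.1 kcal/mol in electronic energy between the separate, relaxed molecules of the two sides at B3LYP/6-31G(d)//B3LYP-D3(BJ)/def2-SVP in the gas phase. The pair with the shared basis set gives a reaction energy of -41.3 kcal/mol in electronic energy between the separate, relaxed molecules of the two sides at ωB97M-V/def2-TZVP//B3LYP-D3(BJ)/def2-SVP in the gas phase and a reaction energy of -37.6 kcal/mol in electronic energy between the separate, relaxed molecules of the two sides at ωB97X-D/def2-TZVP//B3LYP-D3(BJ)/def2-SVP in the gas phase.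

Back to the barrier, with each single point set against the geometry's own level, in the order used above. In electronic energy in the gas phase, the change from B3LYP-D3(BJ)/def2-SVP to B3LYP/6-31G(d)//B3LYP-D3(BJ)/def2-SVP moves the barrier, counted from the reactant at its lowest located minimum, by 0.6 kcal/mol, which counts as about the same. Then, in electronic energy in the gas phase, the change from B3LYP-D3(BJ)/def2-SVP to ωB97M-V/def2-TZVP//B3LYP-D3(BJ)/def2-SVP lowers the barrier, counted from the reactant at its lowest located minimum, by 1.3 kcal/mol. Last, in electronic energy in the gas phase, the change from B3LYP-D3(BJ)/def2-SVP to ωB97X-D/def2-TZVP//B3LYP-D3(BJ)/def2-SVP moves the barrier, counted from the reactant at its lowest located minimum, by 0.5 kcal/mol, which counts as about the same.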